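`Br[C:2]([CH:6]=[CH2:9])=[CH2:7].C1CC1[CH:5]=[O:1]>>Br[C:2]1=[CH:6][CH2:9][C@@H:5](C2CC2)[O:1][CH2:7]1`

`Br[C:2]([CH:6]=[CH2:9])=[CH2:7].COC[CH:5]=[O:1]>>COC[C@@H:5]1[CH2:9][CH:6]=[C:2](Br)[CH2:7][O:1]1`

One class holds both reactions shown: taken from left to right as drawn, either one is a hetero-Diels-Alder reaction of a diene with a heterodienophile.

The one group exchanged between the two structures is the group on C5: the cyclopropyl member carries a cyclopropyl ring there, the methoxymethyl member a methoxymethyl group. The left-hand side of each reaction holds two separate molecules. One is the same diene in both, with bromine on C2, a double bond C2-C7 and a double bond C9-C6. The other is an aldehyde with its carbonyl double bond C5-O1: cyclopropanecarbaldehyde in the cyclopropyl member, methoxyacetaldehyde in the methoxymethyl member. The right-hand side of each reaction holds one molecule, a six-membered ring of the atoms O1, C5, C9, C6, C2 and C7. In it C9-C5 forms and C7-O1 forms, both absent from the left-hand side. C5-O1 drops to a single bond, C2-C7 drops to a single bond and C9-C6 drops to a single bond, while C6-C2 rises to a double bond, the one double bond of the ring. The varied group is bonded directly to C5, an atom whose bonds change: on the left-hand side C5 is the carbonyl carbon, on the right-hand side the ring carbon between O1 and C9. In the methoxymethyl member a methylene carbon links C5 to the ether oxygen; in the cyclopropyl member a carbon of the three-membered ring is the atom bonded to C5.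

Reaction energies are ranked with their signs, the more negative being the lower, and not ranked at 1.0 kcal/mol or less apart; both reaction energies are defined alike: the difference between the separate, relaxed molecules of the two sides, with the left-hand side subtracted; the four numbers rest on the structures optimised at B3LYP-D3(BJ)/def2-SVP; what is compared throughout is the electronic reaction energy in the gas phase. The cyclopropyl member's reaction energy at M06-2X/def2-TZVP amounts to -25.5 kcal/mol, the methoxymethyl member's to -31.4 kcal/mol: a difference of 5.9 kcal/mol, and the methoxymethyl member lies lower. The reaction energies at ωB97M-V/def2-TZVP are -25.5 kcal/mol (the cyclopropyl member) and -30.8 kcal/mol (the methoxymethyl member): a difference of 5.3 kcal/mol, and the methoxymethyl member lies lower. Run the methoxymethyl member's reaction forwards and the cyclopropyl member's backwards, on paper: the energy of that exchange is the methoxymethyl member's reaction energy less the cyclopropyl member's. Between M06-2X/def2-TZVP and ωB97M-V/def2-TZVP the shifts in reaction energy are 0.0 kcal/mol for the cyclopropyl member, +0.6 kcal/mol for the methoxymethyl member; the difference was -5.9 kcal/mol and becomes -5.3 kcal/mol: a change of 0.6 kcal/mol. For this class the count runs over 527 pairs, which draw on 530 reactions: this change of level shifts a reaction energy by 0.7 kcal/mol and the difference within a pair by 0.2 kcal/mol, median sizes; in eight pairs out of ten the difference changes by at most 0.5 kcal/mol; ranking is possible at M06-2X/def2-TZVP for 373 pairs: at ωB97M-V/def2-TZVP the ranking comes out the same in 354, opposite in none, too close to call in 19; this pair is part of that count. Given a further pair from this class, the difference at M06-2X/def2-TZVP serves as the estimate at ωB97M-V/def2-TZVP, to within 0.5 kcal/mol eight times out of ten; of the 373 ranked pairs the ranking survives in 354; one reaction energy alone shifts by 0.7 kcal/mol in the median, at least double the 0.2 kcal/mol of a difference; the 0.5 kcal/mol reflects how the differences scatter, not how accurate either level is. In this pair the difference changes by 0.6 kcal/mol, outside the rule's 0.5 kcal/mol; the methoxymethyl member stays the lower member, at M06-2X/def2-TZVP and at ωB97M-V/def2-TZVP.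

How often such an estimate holds was counted on some computed cases of the class; for further cases it may hold less often.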